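Which groups sit on the reacting atoms? The drawing settles that: `Fc1c(c2c([nH]nc2O)c(F)c1F)[C@@]([NH2+:3]CCC)(OC)[O-:9].c1ccc[c:2]([nH:6]1)=[O:10]>>CO[C@@]([OH:9])(c1c2c([nH]nc2O)c(c(F)c1F)F)[NH:3]CCC.c1c[c:2]([n:6]cc1)[OH:10]`. In the substrate, one tetrahedral carbon carries N3 and O9 side by side, along with a methoxy group and a fused ring system with three fluorine atoms. N3 bears a propyl group and two hydrogens, one of them H3, and has a formal positive charge. O9 has a formal negative charge and bears no hydrogen. In the pyridone, N6 bears H6, and its ring neighbour C2 bears the carbonyl oxygen O10.

Which bonds have to change? Two bonds form, O9-H6 and H3-O10. Two break, N3-H3 and N6-H6. O10-C2 drops to a single bond.

As drawn, the step is a proton relay through 2-pyridone which converts a zwitterionic tetrahedral adduct into the neutral one.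

What would one expect from these structures? The forecaster reasoned that nothing would screen the alkoxide and the ammonium in the substrate, and that neutralising them would release a great deal of energy. The forecaster judged that this release would outweigh the cost of forming the hydroxypyridine tautomer. The forecaster concluded that this driving force would give an early saddle point. The forecaster reasoned that the alkoxide at O9 is the strongest base present and that H6 should lead. It expected H6 to lean towards O9 in the transition structure. The forecaster thought that the ammonium proton would move only once O10 had gained electron density from the loss of H6. H3 was thus expected to sit mainly on N3, with a short contact to O10.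

How long are the four bonds at the saddle point? The reactant side has N3-H3 measuring 1.05 Å at the reactant end of the path and N6-H6 at 1.04 Å in the path's first minimum. The optimised saddle point shows 1.25 Å for O9-H6 and 1.19 Å for H3-O10 and 1.31 Å for N3-H3 and 1.22 Å for N6-H6 in the transition structure. The products carry O9-H6 at 1.00 Å at the product end and H3-O10 at 1.00 Å at the path's product end. The blind guess of 1.20 Å for O9-H6 in the transition structure is 0.05 Å shorter than the calculated value. At O10, the guess of 1.45 Å for H3-O10 is 0.26 Å longer than the calculated value.

What do the bond orders say of the same structure? GFN2-xTB provided the Wiberg bond orders. The two forming bonds show an O9-H6 bond order of 0.38 at the saddle point and an H3-O10 bond order of 0.47. The two breaking bonds come with an N3-H3 bond order of 0.40 and an N6-H6 bond order of 0.49. The guess that H6 would lead did not hold: H3 already leans towards O10, while H6 still leans towards N6. The carbonyl bond of the pyridone has an O10-C2 bond order of 1.30.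

How high is the step, and where does it come out?

A neural network potential named OrbMol v2 gave the energies and coordinates. Counting starts at the minimum on the reactant side, with gas-phase free energy (low modes treated after Grimme, 298 K, 1 atm), except where stated; in that minimum the molecules lie together as one complex.

The calculation finds for this step a barrier of 3.0 kcal/mol. The blind forecast of 3.0 kcal/mol for the barrier is exactly the calculated value. The barrier rests on one starting conformer.

The balance of the step is a reaction energy that comes to 1.3 kcal/mol between the path's two minima, the products staying together as one complex. At this level and between these minima the step is slightly uphill, so the guess that neutralisation would outweigh the cost of the tautomer did not hold. The potential imitates ωB97M-V with def2-TZVPD. To match DFT on similar steps, the energy of the saddle point was lowered by three tenths of a kcal/mol.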